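`O=C[C@H:1]([O:7][CH:2]=[O:5])[CH2:9]c1ccco1`

Read the groups off the drawing and trust nothing else yet: C1 bears an aldehyde group and the formate oxygen O7, while the next carbon, C9, bears a furan ring and the hydrogen H9. The step as drawn is `O=C[C@H:1]([O:7][CH:2]=[O:5])[CH2:9]c1ccco1>>[OH:5][CH:2]=[O:7].O=C/[CH:1]=[CH:9]\c1ccco1`. H9-O5 forms, and H9-C9 and C1-O7 break. C9-C1 rises to a double bond, O7-C2 rises to a double bond and C2-O5 drops to a single bond. The step drawn here, read from left to right, is an ester pyrolysis (syn elimination of an acid from a carboxylic or carbonic ester). The reacting atoms form a ring of six atoms at the transition state, and there the carbonyl group of the aldehyde is s-trans to the forming C9-C1 double bond.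

Nothing in the drawing gives a height or a sequence, so treat what comes next as a forecast and test each claim. The forecaster reasoned that all three bond changes would pass through one ring of atoms, so the path should run in one stage. The forecaster expected the aldehyde on C1 to make the cleavage of C1-O7 less comfortable. The furan ring on C9 should ease the loss of H9, and the conjugation of the new double bond should already be felt at the transition state. The forecaster concluded that the barrier would lie somewhat below that of a plain alkyl formate. The forecaster judged that C1-O7 would loosen ahead of the transfer of H9 to O5. It reasoned that the cleavage would be advanced while the new bond to H9 was only partly made, so the saddle should lie roughly midway.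

Now put all of that to the calculation: unless the sentence names something else, read every energy as electronic energy at B3LYP-D3(BJ)/def2-SVP in the gas phase and every barrier as measured from the minimum at the reactant end of the path. Charges are IAO charges and bond orders are Wiberg bond orders in the IAO basis.

How far is H9 from O5 on the climb? Once 28% of the stretch of the path in which the bonds change lies behind, the electronic energy at B3LYP-D3(BJ)/def2-SVP in the gas phase has come to 32.0 kcal/mol above the minimum at the reactant end of the path; H9-O5 measures 1.67 Å (bond order 0.08), H9-C9 measures 1.10 Å (0.80), C1-O7 measures 1.75 Å (0.74).

Where does the transition state lie? The transition state comes at 58% of the stretch of the path in which the bonds change. The blind forecast that the transition state would be central holds: early or late is judged here by the bond orders: on average the three forming and breaking bonds have come 52% of their way at the transition state (early under 40%, late over 60%), which makes it central; the place on the way, in per cent of the stretch, is a second measure.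

How high is that saddle? The calculation arrives at a barrier of 53.2 kcal/mol at ωB97M-V/def2-TZVP//B3LYP-D3(BJ)/def2-SVP in the gas phase, in electronic energy, above the minimum at the reactant end of the path. The path itself carries a barrier of 47.5 kcal/mol at B3LYP-D3(BJ)/def2-SVP in the gas phase, in electronic energy, above the minimum at the reactant end of the path. The blind forecast of 38.0 kcal/mol for the barrier in electronic energy above the minimum at the reactant end of the path at B3LYP-D3(BJ)/def2-SVP in the gas phase proved 9.5 kcal/mol too low.

Which moves first, C1-O7 or H9-O5? The blind forecast that C1-O7 would change before H9-O5 along the path stays open: the calculation does not settle it. Bond by bond, C1-O7 has made half of its change by 55% of the stretch of the path in which the bonds change; H9-C9 has made half of its change by 56% of that stretch; H9-O5 has made half of its change by 58% of that stretch.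

Does the path run in one go? The blind forecast that the path would run in one stage holds: along the path the bonds change in one stage.

What remains of H9-C9 and C1-O7 down the far side? Once 99% of the stretch of the path in which the bonds change lies behind, the electronic energy at B3LYP-D3(BJ)/def2-SVP in the gas phase has come to 26.0 kcal/mol above the minimum at the reactant end of the path; H9-O5 measures 0.98 Å (bond order 0.77), H9-C9 measures 1.87 Å (0.06), C1-O7 measures 2.21 Å (0.07).

The point at 99% of that stretch is not the path's end: its energy stands 21.4 kcal/mol above the minimum at the product end of the path. The whole step has a 4.6 kcal/mol reaction energy at B3LYP-D3(BJ)/def2-SVP in the gas phase, in electronic energy, between the minima at the two ends of the path.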